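In `C[CH:3]=[C:5]=O.CC[CH:4]=[O:9]>>CC[C@@H:4]1[C@H:3](C)[C:5](=O)[O:9]1` the bonds to make are C3-C4 and C5-O9, while C3-C5 drops to a single bond and C4-O9 drops to a single bond.

The step drawn here, read from left to right, is a [2+2] cycloaddition of a ketene with a carbonyl compound to a beta-lactone.

On the left stand two molecules. The first, `C[CH:3]=[C:5]=O`, is methylketene: C3 carries a methyl group and one hydrogen and is double-bonded to C5, which is double-bonded to its oxygen. The second, `CC[CH:4]=[O:9]`, is propanal: the aldehyde carbon C4 carries an ethyl group and one hydrogen and is double-bonded to O9. On the right stands one molecule, `CC[C@H:4]1[O:9][C:5](=O)[C@H:3]1C`. It has a ring of four atoms. In that ring C3 is bonded to C4 and C5, and O9 links C4 to C5. C5 is now an ester carbon, bearing the ring oxygen O9 beside its own doubly bonded oxygen. C3 and C4 are stereocentres in the product, each drawn with a defined configuration.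

Only the level of the energy changes: the geometries are those of B3LYP-D3(BJ)/def2-SVP; electronic energies in the gas phase are used throughout; each reaction energy is taken between the separate, relaxed molecules of the two sides.

At B3LYP-D3(BJ)/def2-SVP this step's reaction energy is -32.7 kcal/mol; at B3LYP-D3(BJ)/def2-TZVP it is -27.0 kcal/mol: the reaction energy shifts by +5.7 kcal/mol.

Over 383 counted steps of this class, the median shift is +6.3 kcal/mol, with eight of ten between +5.4 kcal/mol and +7.4 kcal/mol; this step, one of those counted, lies inside that span.

For a further step of this class, its reaction energy at B3LYP-D3(BJ)/def2-SVP plus 6.3 kcal/mol stands for the one at B3LYP-D3(BJ)/def2-TZVP, allowing 1.1 kcal/mol, that span's farthest reach from its median; the margin is on the shift between the two levels alone, not on how accurate either level is.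

Applied to this step, the rule turns -32.7 kcal/mol into -26.4 kcal/mol (plus 6.3 kcal/mol); at B3LYP-D3(BJ)/def2-TZVP the calculation gives -27.0 kcal/mol; 0.6 kcal/mol apart, inside the margin.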